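In `C[C:9](=[C:4](O)O)/[C:7](C)=[CH:2]\C>>C[C:9]1=[C:7](C)[CH:2](C)[C:4]1(O)O` the bonds to make and break run along C4, C2, C9 and C7. A carbon-carbon bond forms, a carbon-carbon single bond becomes a double bond and two carbon-carbon double bonds become single bonds: this pattern the step shares with the other members of its class, steps that start from one molecule, all from a public data set, all recomputed alike. Membership goes by the changing bonds and by which of them share an atom, not by what else the molecule bears; the largest member has 10 non-hydrogen atoms.

The reactant is an open chain with no ring in it, and its four reacting carbons stand in a row: C4 double-bonded to C9, C9 single-bonded to C7, C7 double-bonded to C2. That makes it a conjugated diene. C4 stands at one end of the diene and carries two hydroxyl groups and no hydrogen. C9, next to it, carries a methyl group, and so does C7. C2, at the other end, carries a methyl group and one hydrogen.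

The two ends of the diene are the atoms to join: C4-C2 is the new bond. C4-C9 drops to a single bond. C7-C2 drops to a single bond as well. C9-C7 rises to a double bond, which puts the one double bond of the product opposite the new bond.

The product is a ring of four carbons, a cyclobutene. C9 and C7, each with its methyl group, are the two ends of the ring's double bond. C4 is now a saturated ring carbon bearing both hydroxyl groups, and C2 is a saturated ring carbon bearing its methyl group and its hydrogen.

On geometries from B3LYP-D3(BJ)/def2-SVP throughout: electronic energies in the gas phase, with barriers from the minimum at the reactant end of the path. This step's barrier reads 47.6 kcal/mol at M06-2X/def2-TZVP and 45.5 kcal/mol at ωB97M-V/def2-TZVP, a move by -2.1 kcal/mol. For that change the class's median is -1.5 kcal/mol over 388 steps computed alike; eight of ten lie between -1.9 kcal/mol and -1.1 kcal/mol; this step lies under the lower end of that span. Take the barrier at M06-2X/def2-TZVP of a next step computed alike and add the median of its class; the barrier at ωB97M-V/def2-TZVP should lie within 0.4 kcal/mol of that: in the class itself that held for eight of ten or more of the steps. This step's own barriers, 47.6 kcal/mol at M06-2X/def2-TZVP and 45.5 kcal/mol at ωB97M-V/def2-TZVP, differ by 2.1 kcal/mol; with the median added the sum reads 46.1 kcal/mol and misses by 0.6 kcal/mol: outside the allowance. The 388 steps counted include this step.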